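Let us begin with what sits on the reacting atoms in `C[N+:4](=[CH2:3])[CH2-:2].COC(C[C:8]#[CH:1])OC>>COC(C[C:8]1=[CH:1][CH2:3][N:4](C)[CH2:2]1)OC`. On the left, N4 carries a methyl group and two methylene ends. One of these ends, C3, is drawn with a double bond to the positively charged N4. The other, C2, is drawn with the negative charge, and it is joined to N4 by a single bond, so the two formal charges sit on neighbouring atoms.

Now the second molecule. C1 is the terminal carbon of the triple bond and carries a hydrogen atom. C8, the other carbon of that triple bond, carries a methylene group, and this methylene leads on to a carbon with two methoxy groups. Those methoxy groups stand two carbons away from C8.

Then the right-hand side of the drawing. Two bonds form, C3-C1 and C2-C8. C3-N4 drops to a single bond. C1-C8 is drawn as a triple bond on the left and as a double bond on the right. The product as drawn holds a five-membered ring, with the methyl group on the nitrogen and the chain with its two methoxy groups on the ring's double bond.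

The step drawn here, read from left to right, is a 1,3-dipolar cycloaddition of an azomethine ylide to an alkyne.

We fix our terms at this point. Energies are given in electronic energy at B3LYP-D3(BJ)/def2-SVP in the gas phase and a barrier is counted from the complex of the two partners, unless something else is named. By bond order is meant the Wiberg bond order in the IAO basis, by charge the IAO charge. The path runs in one stage.

Where does the transition state lie? The transition state is reached at 26% of the stretch of the path in which the bonds change. Is that early or late? Early or late is judged here by the bond orders: on average the two forming bonds have come 19% of their way at the transition state (early under 40%, late over 60%), which makes it early; the place on the way, in per cent of the stretch, is a second measure. How high does the transition state stand? The calculation finds a barrier that comes to 3.8 kcal/mol above the complex of the two partners, in electronic energy at B3LYP-D3(BJ)/def2-SVP in the gas phase. Beside it stands a barrier that comes to 4.6 kcal/mol above the complex of the two partners, in electronic energy at ωB97M-V/def2-TZVP//B3LYP-D3(BJ)/def2-SVP in the gas phase.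

Now we walk on along the path, with our eyes on the atom pairs C3 and C1, C2 and C8. What are the distances and bond orders of C3-C1 and C2-C8 past the transition state? Once 49% of the stretch of the path in which the bonds change lies behind, the electronic energy at B3LYP-D3(BJ)/def2-SVP in the gas phase has come to 3.2 kcal/mol below the complex of the two partners; C3-C1 measures 2.17 Å (bond order 0.52), C2-C8 measures 2.28 Å (0.47). And what do those same two bonds show at the close of the stretch? Once 100% of that stretch lies behind, the energy has come to -67.1 kcal/mol; C3-C1 measures 1.58 Å (bond order 0.98), C2-C8 measures 1.60 Å (0.95). The point at 100% of that stretch is not the path's end: its energy stands 11.5 kcal/mol above the minimum at the product end of the path. The step carries a reaction energy of -78.6 kcal/mol between the minima at the two ends of the path, in electronic energy at B3LYP-D3(BJ)/def2-SVP in the gas phase.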